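I start with what the forecaster could see. It had the two drawn structures, the list of bonds that change, the method and the medium. It had no energy, no distance and no bond order. I put myself in the same seat and read the drawing.

The reactant is `CC(=O)N[C@:3](C)([CH2:8][CH:2]=[CH2:5])[CH:6]=[CH2:4]`. C3 carries four different things: a methyl group, the acetamido nitrogen, the vinyl group that begins at C6, and the allyl group that begins at C8. The product is `CC(=O)N/[C:3](C)=[CH:6]\[CH2:4][CH2:5][CH:2]=[CH2:8]`. I compare the two atom by atom. C8-C3 breaks. C5-C4 forms. C2-C8 rises to a double bond. C3-C6 rises to a double bond. C5-C2 drops to a single bond. C6-C4 drops to a single bond. Six carbons take part, and the nitrogen ends up on a double-bonded carbon.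

Now the forecaster's line of thought. The forecaster reasoned that the nitrogen on C3 could stabilise whatever electron deficiency or radical character develops there as the breaking bond stretches. It reasoned that the quaternary centre would also help this bond to let go. The breaking bond was therefore expected to be well elongated at the saddle point. The forming bond was expected to be somewhat longer still, since it should join two unsubstituted methylene ends that would still be apart. The forecaster argued that the product would be the more stable side, because its new double bond would be conjugated with the nitrogen and the carbonyl group. It concluded that the barrier should lie below that of an unsubstituted hexadiene. The forecaster inferred that a downhill step with an incomplete forming bond would have an early transition state.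

That is the forecast. I move on to the geometry of the saddle point. The reacting atoms form a ring of six atoms there, in a chair shape. I take the new bond as my starting question. The optimised structure has a C5-C4 distance of 2.19 Å at the transition state. The forecast of 2.15 Å for C5-C4 was 0.04 Å too short, which counts as a hit. For reference, the finished bond shows a C5-C4 distance of 1.55 Å at the product end of the path.

Next the bond at the quaternary carbon. It starts from a C8-C3 distance of 1.57 Å at the reactant end of the path. In the calculation the saddle point shows a C8-C3 distance of 2.14 Å at the transition state. For this bond, the forecast of 2.05 Å for C8-C3 was 0.09 Å too short, which counts as a hit.

Lengths are one measure. Bond orders are another, and I need a convention for them: the bond orders are of Wiberg's kind, in the IAO basis and the charges are IAO charges, at B3LYP-D3(BJ)/def2-SVP. The two bonds across the ring come with a C5-C4 bond order of 0.40 at the transition state and a C8-C3 bond order of 0.42. I check the four bonds along the sides of the ring as well. On the allyl side I find a C2-C8 bond order of 1.43 and a C5-C2 bond order of 1.49. On the vinyl side I find a C3-C6 bond order of 1.35 and a C6-C4 bond order of 1.50. How does the change unfold? Along the path the bonds change in one stage.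

How far has each bond come? C5-C4 has made 41% of its change in bond order at the transition state. C8-C3 has made 55% of its change in bond order. And the pair: on average the two forming and breaking bonds stand at 48% of their change in bond order. Where the saddle point sits on the path is the next question: the blind forecast that the transition state would be early does not hold: the saddle point is central.

Only the energies are left. The convention comes before any of them: the level is ωB97M-V/def2-TZVP//B3LYP-D3(BJ)/def2-SVP in the gas phase and the energies are given in electronic energy, unless something else is named; a barrier is counted from the minimum at the reactant end of the path. I look at the two ends of the path and get a reaction energy in electronic energy between the minima at the two ends of the path at ωB97M-V/def2-TZVP//B3LYP-D3(BJ)/def2-SVP in the gas phase that comes to -2.8 kcal/mol. Then the climb itself. The computed profile has a 36.0 kcal/mol barrier in electronic energy above the minimum at the reactant end of the path at ωB97M-V/def2-TZVP//B3LYP-D3(BJ)/def2-SVP in the gas phase. The blind forecast of 28.0 kcal/mol for the barrier in electronic energy above the minimum at the reactant end of the path at ωB97M-V/def2-TZVP//B3LYP-D3(BJ)/def2-SVP in the gas phase was 8.0 kcal/mol too low.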